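On the left of `CC(C)c1ccc([N:5]2[CH2:8][C:1]2(C#N)C#N)cc1>>CC(C)c1ccc([N+:5](=[CH2:8])[C-:1](C#N)C#N)cc1`, the nitrogen N5 carries a phenyl ring with an isopropyl group at the para position, C1 carries two cyano groups, and C8 is a methylene carbon with two hydrogens and no further substituent. These three atoms make up a three-membered ring, an aziridine, in which each ring atom is bonded to the other two. The substituents are spread unevenly around that ring: one ring carbon holds both cyano groups, the other holds hydrogen alone, and the aryl group stands on the nitrogen.

On the right, the ring is gone. Setting the two sides against each other shows which bonds are involved. C1 and C8 share a bond on the left and none on the right, so C1-C8 breaks. N5 and C8 are joined by a single bond on the left and by a double bond on the right, so N5-C8 rises to a double bond. One bond breaks and no new bond appears. The nitrogen stays attached to the aryl ring and to the carbon bearing the cyano groups. The aryl ring, its isopropyl group and the two cyano groups keep their connections on both sides. Nothing enters and nothing leaves: one molecule opens to an isomer of itself.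

The formal charges are new on the right. The left side bears none, whereas N5 carries a formal plus and C1 a formal minus. A neutral ring thus becomes an open chain of three atoms, C8, N5 and C1, drawn as an azomethine ylide with a terminal methylene at one end and the carbon with both cyano groups at the other. What the drawings leave open is the height of the barrier between the two ends.

Each number in a solvent rests on single points at the gas-phase geometries, in electronic energy at B3LYP-D3(BJ)/def2-SVP, and is set against the gas phase; the barrier is counted from the minimum at the reactant end of the path; up to 0.5 kcal/mol counts as about the same. In the calculation, the ring opening has a barrier of 24.1 kcal/mol in the gas phase. In acetonitrile the conductor-like model lowers the barrier by 2.0 kcal/mol and SMD lowers it by 1.8 kcal/mol. In toluene the conductor-like model lowers the barrier by 0.9 kcal/mol and SMD lowers it by 1.2 kcal/mol. In the conductor-like model the barrier comes out 1.1 kcal/mol lower in acetonitrile than in toluene. Charges are IAO charges. The labelled atoms are the ring nitrogen N5, the methylene carbon C8 and the carbon C1 with its two cyano groups: at them C1-C8 breaks and N5-C8 rises to a double bond. The labelled atoms bear 0.14 e less charge, whatever its sign, at the transition state than at the reactant end of the path. Of every 100 steps computed alike whose labelled atoms bear over 0.10 e less charge, signs aside, at the transition state, acetonitrile in the conductor-like model lowers the barrier in 31, leaves it about the same in 35 and raises it in 34: this step is one of the 31 with the lower barrier; in SMD acetonitrile lowers this step's barrier. This step's gas-phase barrier is better taken from ωB97M-V/def2-TZVP, which on the same geometries gives 32.1 kcal/mol.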